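`C/[N:4]=[C:5](\CC#N)[O:8][c:3]1ccccc1>>C[N:4]([C:5](CC#N)=[O:8])[c:3]1ccccc1`

`CC/[C:5](=[N:4]\C)[O:8][c:3]1ccccc1>>CC[C:5]([N:4](C)[c:3]1ccccc1)=[O:8]`

Each of the two reactions drawn here, read from left to right, is a Chapman rearrangement.

One group separates the two structures: C5 carries a cyanomethyl group in the cyanomethyl member and an ethyl group in the ethyl member. Everything else in the two reactants is identical. Each reactant is an imidate built around C5, which is double-bonded to N4 and single-bonded to O8. N4 bears a methyl group, and O8 bears a phenyl ring through its ring carbon C3. The cyanomethyl group is a methylene carbon joined to C5 and ending in a cyano group; the ethyl group is a methylene carbon joined to C5 and ending in a methyl group. In both reactions C3-N4 forms and C3-O8 breaks, which takes the phenyl ring from oxygen to nitrogen. Over the same change, C5-N4 drops to a single bond and O8-C5 rises to a double bond. The varied group sits on C5, an atom that is neither end of the bond that forms nor of the bond that breaks; C5 is next to both N4 and O8. Each product is a tertiary amide: C5 carries the varied group, the carbonyl oxygen O8 and N4, which holds the methyl group and the phenyl ring.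

All barriers here are electronic energies in the gas phase; the energies at both levels rest on the geometries optimised at B3LYP-D3(BJ)/def2-SVP; for either member a barrier is the height above the reactant at its lowest located minimum; gaps of 1.0 kcal/mol or less are left uncalled. For the cyanomethyl member the barrier at B3LYP-D3(BJ)/def2-SVP is 42.5 kcal/mol, for the ethyl member it is 40.5 kcal/mol: the two lie 2.0 kcal/mol apart, and the ethyl member has the lower barrier. The barriers at B3LYP-D3(BJ)/def2-TZVP are 42.3 kcal/mol for the cyanomethyl member and 40.3 kcal/mol for the ethyl member: the two lie 2.0 kcal/mol apart, and the ethyl member has the lower barrier. Between B3LYP-D3(BJ)/def2-SVP and B3LYP-D3(BJ)/def2-TZVP the two barriers move by -0.2 kcal/mol (the cyanomethyl member) and -0.2 kcal/mol (the ethyl member): taken as the ethyl member's barrier less the cyanomethyl member's, the gap is -2.0 kcal/mol before the change and after, no move to the tenth. Over 178 counted pairs, made of 132 reactions of this class, the sizes of the moves have these medians: 0.6 kcal/mol for a barrier, 0.3 kcal/mol for a gap; for eight of ten gaps the move is 0.7 kcal/mol or less; the order that is called at B3LYP-D3(BJ)/def2-SVP, in 99 pairs, stands at B3LYP-D3(BJ)/def2-TZVP in 83, is turned round in none and is too close to call in 16; this pair is among those counted. When a further pair of the class is taken up, the estimate of the gap at B3LYP-D3(BJ)/def2-TZVP is the gap at B3LYP-D3(BJ)/def2-SVP, to within 0.7 kcal/mol in eight cases of ten; against a gap's 0.3 kcal/mol, a barrier's own median move is 0.6 kcal/mol: twice as much or more; these numbers are on the change of level alone, not on how true either level is. With 0.0 kcal/mol, the move of this pair's gap lies within the 0.7 kcal/mol that eight of ten keep; the order of the two holds, with the ethyl member the lower at B3LYP-D3(BJ)/def2-SVP as at B3LYP-D3(BJ)/def2-TZVP.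

How often such an estimate holds was counted on some computed cases of the class; for further cases it may hold less often.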